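`C[C:2](=O)[N:8](N)[C:6]#[CH:9]`

A: Look at the ring in which the bonds change: C2, N8, C6 and C9 make up the four reacting atoms at the saddle point. The starting molecule is `C[C:2](=O)[N:8](N)[C:6]#[CH:9]`. N8 carries the acetyl carbon C2, an amino group and the ethynyl carbon C6, and C6 is triply bonded to the terminal carbon C9.

B: And the product?

A: `C[C:2](=O)[CH:9]=[C:6]=[N:8]N`. The acetyl group has left nitrogen and sits on C9. So C2-C9 forms and N8-C2 breaks. As drawn, N8-C6 rises to a double bond. The triple bond C6-C9 becomes a double bond, which leaves a cumulated chain from C9 through C6 to N8.

B: So the acetyl carbon travels from one end of a three-atom chain to the other, and the amino group stays on N8 throughout. The methyl group and the carbonyl oxygen ride along on C2?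

A: Yes, both are bonded to C2 in reactant and product alike.

B: Then the open questions. How high is the barrier for such a shift? And how does the number differ when the energy is taken at another level?

A: A convention before any number: energies are given in electronic energy at B3LYP-D3(BJ)/def2-SVP in the gas phase, unless something else is named, and a barrier is counted from the minimum at the reactant end of the path. The saddle point and the minima on both sides of it were optimised at that level, and every other level is a single point on those structures.

B: Start with the geometry's own level, then.

A: For the acetyl shift the calculation finds a barrier of 58.6 kcal/mol in electronic energy above the minimum at the reactant end of the path at B3LYP-D3(BJ)/def2-SVP in the gas phase. The energy change of the step is a reaction energy of -17.0 kcal/mol in electronic energy between the minima at the two ends of the path at B3LYP-D3(BJ)/def2-SVP in the gas phase.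

B: Next the level of the same name minus its dispersion term.

A: There the result is a barrier of 59.6 kcal/mol in electronic energy above the minimum at the reactant end of the path at B3LYP/def2-SVP//B3LYP-D3(BJ)/def2-SVP in the gas phase, along with a reaction energy of -17.7 kcal/mol in electronic energy between the minima at the two ends of the path at B3LYP/def2-SVP//B3LYP-D3(BJ)/def2-SVP in the gas phase.

B: Now the two levels with the other basis set. What comes out of each?

A: One of them yields a barrier of 59.7 kcal/mol in electronic energy above the minimum at the reactant end of the path at M06-2X/def2-TZVP//B3LYP-D3(BJ)/def2-SVP in the gas phase. Against the starting level, in electronic energy in the gas phase, the change from B3LYP-D3(BJ)/def2-SVP to M06-2X/def2-TZVP//B3LYP-D3(BJ)/def2-SVP raises the barrier, counted from the minimum at the reactant end of the path, by 1.1 kcal/mol. Its value for the step as a whole is a reaction energy of -13.6 kcal/mol in electronic energy between the minima at the two ends of the path at M06-2X/def2-TZVP//B3LYP-D3(BJ)/def2-SVP in the gas phase.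

B: And the remaining one?

A: It has a barrier of 59.5 kcal/mol in electronic energy above the minimum at the reactant end of the path at ωB97M-V/def2-TZVP//B3LYP-D3(BJ)/def2-SVP in the gas phase and a reaction energy of -14.6 kcal/mol in electronic energy between the minima at the two ends of the path at ωB97M-V/def2-TZVP//B3LYP-D3(BJ)/def2-SVP in the gas phase.

B: How does that barrier stand against the geometry's own level?

A: In electronic energy in the gas phase, the change from B3LYP-D3(BJ)/def2-SVP to ωB97M-V/def2-TZVP//B3LYP-D3(BJ)/def2-SVP moves the barrier, counted from the minimum at the reactant end of the path, by 0.9 kcal/mol, which counts as about the same.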